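The reaction as drawn is `C[N+:7](=[CH2:5])[N-:8]C(=O)C(F)(F)F.C/[CH:3]=[CH:2]/C>>C[N:7]1[CH2:5][C@H:3](C)[C@@H:2](C)[N:8]1C(=O)C(F)(F)F`.

The step drawn here, read from left to right, is a 1,3-dipolar cycloaddition of an azomethine imine to an alkene.

Start with what sits on the reacting atoms of `[CH2:5]=[N+:7](C)[N-:8]C(=O)C(F)(F)F`. C5 is a bare methylene end, carrying two hydrogens, and its double bond runs to N7. N7 bears a methyl group and the formal positive charge. Its other neighbour, N8, bears the formal negative charge and a trifluoroacetyl group, with the carbonyl carbon attached directly to N8 and the three fluorines on the carbon beyond it. The alkene `C/[CH:3]=[CH:2]/C` is symmetrical as drawn: C3 and C2 each carry one hydrogen and one methyl group, and the two methyl groups stand trans across the double bond. Two new bonds form, C5-C3 and N8-C2. C5-N7 drops to a single bond, and C3-C2 drops to a single bond. The product `C[C@@H:2]1[C@@H:3](C)[CH2:5][N:7](C)[N:8]1C(=O)C(F)(F)F` is a five-membered ring with two neighbouring nitrogens. The formal charges on N7 and N8 are gone there, and C3 and C2 are stereocentres, each drawn with a set configuration.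

The level is B3LYP-D3(BJ)/def2-SVP throughout, and the kind of energy is electronic; the zero of every barrier is the separated molecules; the geometries are those optimised in the gas phase, and a solvent model enters by single-point energies on them.

For this step a barrier of 4.8 kcal/mol in the gas phase stands beside one of 6.2 kcal/mol in a conductor-like polarizable continuum model of toluene; the shift with the change of medium is +1.4 kcal/mol.

With 222 steps of this class counted, this change of medium moves the barrier by +1.6 kcal/mol in the median; +0.8 kcal/mol to +2.6 kcal/mol covers eight of ten steps; this step is one of the counted; it lies within that span.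

If a further step of this class is in question, to get the barrier in the conductor-like model of toluene, add 1.6 kcal/mol to the one in the gas phase, the margin being 1.0 kcal/mol, the farthest that the span runs from its median; what the margin covers is the shift's spread among the counted steps, not a model's error; with 1.0 kcal/mol of margin on 1.6 kcal/mol, eight cases of ten share the sign of the shift, while its size runs from +0.8 kcal/mol to +2.6 kcal/mol.

Carried out on this step, the rule gives 4.8 kcal/mol plus 1.6 kcal/mol, that is 6.4 kcal/mol, while the conductor-like model of toluene gives 6.2 kcal/mol; the gap, 0.2 kcal/mol, lies inside the margin; without the 1.6 kcal/mol of the rule the gap is 1.4 kcal/mol.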